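Look at the drawing before anything else: `Br[c:2]1[cH:6][cH:3]o[cH:8]1.CC[CH:9]=[S:1]>>CC[C@@H:9]1[C@H:3]2O[C@H:8]([C:2](Br)=[CH:6]2)[S:1]1`. What sits on the reacting atoms? In `CC[CH:9]=[S:1]`, C9 carries the ethyl group and one hydrogen, and it is double-bonded to S1. The other partner, `Br[c:2]1[cH:6][cH:3]o[cH:8]1`, is a five-membered ring with one oxygen in it. C3 and C8 both stand next to that oxygen, and both carry a hydrogen. The bromine stands on C2, right beside C8, while C3 has C6 as its neighbour, and C6 carries a hydrogen. Which bonds must form? Two bonds form, C3-C9 and C8-S1. Reading the drawn product, you see that C9-S1 drops to a single bond and C6-C2 rises to a double bond.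

As drawn, from left to right, this step is a hetero-Diels-Alder reaction of a diene with a thiocarbonyl compound. In the transition state the reacting atoms form a ring of six atoms, and its shape is endo, with the ethyl group as the reference group.

Now you want a number for that saddle point. How high is it? From which starting point do you count? And what happens to the number when you change the level of theory?

Before any energy, fix the convention: unless something else is named, barriers are counted from the separated molecules and given in electronic energy, in the gas phase, at ωB97M-V/def2-TZVP//B3LYP-D3(BJ)/def2-SVP. For this saddle point the calculation gives a 9.3 kcal/mol barrier above the separated molecules, in electronic energy at ωB97M-V/def2-TZVP//B3LYP-D3(BJ)/def2-SVP in the gas phase. Is that the whole answer? Look at the reactant end of the path. The two partners also form a complex, a minimum of its own, and you can count from there. Count from it and you meet a 12.7 kcal/mol barrier above the complex of the two partners, in electronic energy at ωB97M-V/def2-TZVP//B3LYP-D3(BJ)/def2-SVP in the gas phase. And how far apart do the two starting points lie? Counted from the complex of the two partners the barrier in electronic energy at B3LYP-D3(BJ)/def2-SVP in the gas phase is 5.4 kcal/mol higher than counted from the separated molecules. Keep basis-set superposition in mind: with a double-zeta basis, partners that sit close use each other's basis functions, so the complex and the saddle point both come out a few kcal/mol too low relative to the separated molecules.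

Now turn to your third question. Hold on to the saddle point you already have, and ask what each method says about it. Keeping the structures of the saddle point and of the minima on both sides as B3LYP-D3(BJ)/def2-SVP gave them, the barrier in electronic energy above the separated molecules in the gas phase is 5.6 kcal/mol at B3LYP-D3(BJ)/def2-SVP, 14.4 kcal/mol at B3LYP/6-31G(d), 5.4 kcal/mol at B3LYP-D3(BJ)/6-31G(d), 4.8 kcal/mol at PBE0-D3(BJ)/def2-TZVP and 9.3 kcal/mol at ωB97M-V/def2-TZVP. How does each of these stand against the level that produced the geometries? Take them one at a time. For this same saddle point, in electronic energy in the gas phase, the change from B3LYP-D3(BJ)/def2-SVP to B3LYP/6-31G(d)//B3LYP-D3(BJ)/def2-SVP raises the barrier, counted from the separated molecules, by 8.8 kcal/mol. Next, in electronic energy in the gas phase, the change from B3LYP-D3(BJ)/def2-SVP to B3LYP-D3(BJ)/6-31G(d)//B3LYP-D3(BJ)/def2-SVP moves the barrier, counted from the separated molecules, by 0.2 kcal/mol: the two values count as about the same. And in electronic energy in the gas phase, the change from B3LYP-D3(BJ)/def2-SVP to PBE0-D3(BJ)/def2-TZVP//B3LYP-D3(BJ)/def2-SVP moves the barrier, counted from the separated molecules, by 0.8 kcal/mol: the two values count as about the same.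

Where does the step lead? Go to the other end of the path, the product `CC[C@H:9]1[S:1][C@@H:8]2O[C@H:3]1[CH:6]=[C:2]2Br`, in which S1 and C9 now bridge C8 and C3. The step has a -14.4 kcal/mol reaction energy between the minima at the two ends of the path, in electronic energy at ωB97M-V/def2-TZVP//B3LYP-D3(BJ)/def2-SVP in the gas phase. It also has a -9.0 kcal/mol reaction energy between the minima at the two ends of the path, in electronic energy at B3LYP-D3(BJ)/def2-SVP in the gas phase.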